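`N[O:6][C:2](=[O:9])[CH:4]=[C:7](O)O`

Let us draw the ring first. The reacting atoms O6, C2, C4 and C7 close a ring of four atoms at the transition state, and everything that happens in this step happens around it. The reactant is `N[O:6][C:2](=[O:9])[CH:4]=[C:7](O)O`. In it O6, which carries the amino group, is bonded to the carbonyl carbon C2; C2 carries O9 as its doubly bonded oxygen and is joined to C4; and C4 is doubly bonded to C7, the carbon with the two hydroxyl groups. The product is `N[O:6][C:7](O)(O)[CH:4]=[C:2]=[O:9]`. There O6 stands on C7, beside the two hydroxyl groups, and C4, C2 and O9 make a chain of two cumulated double bonds.

So we can read the bookkeeping straight off the board. C7-O6 forms. C2-O6 breaks. C7-C4 drops to a single bond, and C2-C4 rises to a double bond. The aminooxy group walks from one end of the three-carbon chain to the other, and the chain shifts its double bond the opposite way.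

What do we want to know? How far apart are O6 and C7 where the bond changes start, and what does the molecule already cost there? Where on the path does the transition state lie? How high is it? And how do the two bonds to O6 stand once the top has been passed?

Two conventions before any number goes on the board: bond orders are Wiberg bond orders in the IAO basis, and barriers are counted from the minimum at the reactant end of the path; unless something else is named they are given in electronic energy, in the gas phase, at B3LYP-D3(BJ)/def2-SVP.

We start at the reactant end and look at O6, at its distance to C7 across the ring and at its bond to C2: at 1% of the stretch of the path in which the bonds change the electronic energy at B3LYP-D3(BJ)/def2-SVP in the gas phase is 18.9 kcal/mol above the minimum at the reactant end of the path, with C7-O6 at 2.44 Å (bond order 0.03), C2-O6 at 1.40 Å (0.96).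

Next we ask for the top of the path. In the calculation the transition state comes at 60% of the stretch of the path in which the bonds change, and judged by how far the bond changes have come, the transition state is central. As for the profile, the path has a single stage.

Now the two bonds to O6, each taken by itself. For the new bond, C7-O6 reaches half of its change at 65% of the stretch of the path in which the bonds change. For the old one, C2-O6 reaches half of its change at 65% of that stretch.

Beyond the top we look at the same two distances again, with O6 between its two carbons: at 74% of the stretch of the path in which the bonds change the electronic energy at B3LYP-D3(BJ)/def2-SVP in the gas phase is 37.1 kcal/mol above the minimum at the reactant end of the path, with C7-O6 at 1.67 Å (bond order 0.60), C2-O6 at 1.82 Å (0.38).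

That leaves the height of the saddle point. The path itself shows a 39.6 kcal/mol barrier in electronic energy above the minimum at the reactant end of the path at B3LYP-D3(BJ)/def2-SVP in the gas phase. On the same geometries the second method returns a 40.0 kcal/mol barrier in electronic energy above the minimum at the reactant end of the path at ωB97M-V/def2-TZVP//B3LYP-D3(BJ)/def2-SVP in the gas phase.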